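I start with the drawing. The step is `CC(C)[C@H:4]1[CH:3]=[N:9][CH2:1]1>>CC(C)/[CH:4]=[CH:3]/[N:9]=[CH2:1]`. The left side holds a four-membered ring with one double bond in it. Now the atoms. C4 carries the isopropyl group and one hydrogen, and it is a stereocentre as drawn. C3 sits next to it, carries one hydrogen, and is double-bonded to N9. C1 is a methylene, and it closes the ring between N9 and C4. So the isopropyl group stands on a reacting atom, and the ring methylene sits across from C3.

As drawn, from left to right, this step is a four-electron ring opening of a 1-azetine.

The right side is an open chain. It reads C4, C3, N9, C1, with the isopropyl group still on C4 and a methylene end at C1. The double bond between C4 and C3 is drawn trans. Hydrogen counts stay the same on every ring atom: one on C4, one on C3, two on C1. No hydrogen moves.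

I go through the bonds one at a time. C4-C1 breaks. C4-C3 rises to a double bond. N9-C1 rises to a double bond. C3-N9 drops to a single bond. That is one bond broken and three changes of order, all on the four ring atoms. N9 keeps both its neighbours, C3 and C1. C4 keeps C3 and the isopropyl group.

Next I fix my terms. Energies are given in electronic energy at B3LYP-D3(BJ)/def2-SVP in the gas phase, unless something else is named, and a barrier is counted from the minimum at the reactant end of the path. Charges are IAO charges and bond orders are Wiberg bond orders in the IAO basis.

C4-C1 is the one bond that breaks, so I watch it. 1% into the stretch of the path in which the bonds change, the electronic energy at B3LYP-D3(BJ)/def2-SVP in the gas phase stands at 14.6 kcal/mol above the minimum at the reactant end of the path; C4-C1 is 1.74 Å long (bond order 0.93).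

How high is the barrier? The climb comes out as a barrier in electronic energy above the minimum at the reactant end of the path at B3LYP-D3(BJ)/def2-SVP in the gas phase that comes to 33.2 kcal/mol. Beside it stands a barrier in electronic energy above the minimum at the reactant end of the path at ωB97M-V/def2-TZVP//B3LYP-D3(BJ)/def2-SVP in the gas phase that comes to 36.1 kcal/mol.

How many stages does the path have? The path has a single stage.

Where does the transition state lie? The transition state lies at 44% of the stretch of the path in which the bonds change. Judged by how far the bond changes have come, the transition state is central.

Where does C4-C1 pass the midpoint of its change? C4-C1 reaches half of its change at 48% of the stretch of the path in which the bonds change.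

Back to the transition state, and to the same bond, C4-C1. 44% into the stretch of the path in which the bonds change, the electronic energy at B3LYP-D3(BJ)/def2-SVP in the gas phase stands at 33.2 kcal/mol above the minimum at the reactant end of the path; C4-C1 is 2.12 Å long (bond order 0.60).

At 44% of that stretch the path is not yet at its end: the energy there lies 40.0 kcal/mol above the minimum at the product end of the path. The calculation gives a reaction energy of -6.8 kcal/mol in electronic energy between the minima at the two ends of the path at B3LYP-D3(BJ)/def2-SVP in the gas phase.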